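`C[C@@H:6]1[CH2:1][C:4]([N+](=O)[O-])=[N:8]1>>C/[CH:6]=[N:8]/[C:4]([N+](=O)[O-])=[CH2:1]`

`C[C@@H:6]1[CH2:1][C:4](c2c(F)c(F)c(F)c(F)c2F)=[N:8]1>>C/[CH:6]=[N:8]/[C:4](c1c(F)c(F)c(F)c(F)c1F)=[CH2:1]`

Taken from left to right as drawn, the one reaction is a four-electron ring opening of a 1-azetine and so is the other.

Same in the nitro member and the pentafluorophenyl member: the left-hand side is one molecule built on a four-membered ring, and the right-hand side is one open-chain molecule. Going round the ring: C6 is bonded to C1, C1 to C4, C4 to N8, and N8 back to C6. C6 carries a methyl group and one hydrogen, C1 is a methylene carbon, and C4 is double-bonded to N8. On the right, the chain runs from the methylene end C1 through C4 and N8 to C6, which carries the methyl group.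

Bond changes, once for both members. C1-C6 breaks, and the ring is gone. C1-C4 rises to a double bond. N8-C6 rises to a double bond. C4-N8 drops to a single bond.

The one changed group: the nitro member has a nitro group, bonded through its nitrogen to C4, and the pentafluorophenyl member has a benzene ring bonded through one ring carbon to C4, with fluorine on each of the other five ring carbons. On both sides the group sits directly on C4, an atom whose bonds change, with C1 and N8 as its neighbours in the reacting skeleton. C6 stands across the ring from C4 on the left and two bonds from it, through N8, on the right.

Only the medium changes; the reaction energies stay electronic and at B3LYP-D3(BJ)/def2-SVP; reactants and products keep their gas-phase structures, and the solvent model is applied to these in a single-point calculation; which member has the lower, that is the more negative, reaction energy is said only for differences above 1.0 kcal/mol; both reaction energies are defined alike: the difference between the reactant and the product, each at its lowest located minimum, with the left-hand side subtracted.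

In the gas phase the nitro member shows a reaction energy of -10.3 kcal/mol, the pentafluorophenyl member one of -5.0 kcal/mol; the difference comes to 5.3 kcal/mol, and the lower value belongs to the nitro member.

The reaction energies in a conductor-like polarizable continuum model of acetonitrile are -8.2 kcal/mol (the nitro member) and -4.2 kcal/mol (the pentafluorophenyl member): the nitro member is lower in reaction energy by 4.0 kcal/mol.

The difference, the pentafluorophenyl member's reaction energy less the nitro member's, is what a formal exchange would cost or give: the pentafluorophenyl member's reaction forwards together with the nitro member's backwards.

On going from the gas phase to the conductor-like model of acetonitrile the reaction energy of the nitro member shifts by +2.1 kcal/mol, the one of the pentafluorophenyl member by +0.8 kcal/mol; the difference between the two changes by 1.3 kcal/mol, from +5.3 kcal/mol to +4.0 kcal/mol.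

The count for this class covers 313 pairs built from 264 reactions: a reaction energy shifts by 0.9 kcal/mol in the median, a difference by 0.4 kcal/mol (sizes only); eight in ten differences change by 0.8 kcal/mol at most; ranking is possible in the gas phase for 232 pairs: in the conductor-like model of acetonitrile the ranking comes out the same in 218, opposite in none, too close to call in 14; this pair is part of that count.

If the pair is a new one of this class, take the difference in the conductor-like model of acetonitrile to be its value in the gas phase: within 0.8 kcal/mol of that value eight times out of ten; in 218 of the 232 ranked pairs the lower member stays the same; for a single reaction energy the median shift is 0.9 kcal/mol, two times the difference's 0.4 kcal/mol or more; agreement between the two settings is counted; the accuracy of the continuum model is a separate matter.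

For this pair the rule is off by 1.3 kcal/mol, a miss outside the 0.8 kcal/mol that covers eight pairs in ten; and the nitro member keeps the lower reaction energy from the gas phase to the conductor-like model of acetonitrile.

How often such an estimate holds was counted on some computed cases of the class; for further cases it may hold less often.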